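How far along its path does the saddle point of this step lie, and does the step go with the others of its class?

Let us start at the reactant end of the path, before any bond has started to change, where the two molecules stand as on the left of this scheme: `CCC/[C:8](C)=[S+:7]/[O-:2].COC(=O)[CH:9]=[CH2:5]>>CCC[C@:8]1(C)[S:7][O:2][C@H:9](C(=O)OC)[CH2:5]1`. The step drawn here, read from left to right, is a 1,3-dipolar cycloaddition of a sulfine (a thiocarbonyl oxide) to an alkene.

Take the sulfine, `CCC/[C:8](C)=[S+:7]/[O-:2]`. Its three reacting atoms lie in a chain: the carbon C8, the sulfur S7 and the oxygen O2. C8 is joined to S7 by a double bond, and S7 is joined to O2 by a single bond. As drawn, S7 carries a formal positive charge and O2 a formal negative charge, so the molecule as a whole is neutral. C8 bears two groups beyond the chain, a methyl group and a propyl group, and it carries no hydrogen.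

Now the alkene, `COC(=O)[CH:9]=[CH2:5]`. Its two reacting atoms are C9 and C5, joined by a double bond. C5 is a methylene end with two hydrogens. C9 carries one hydrogen and the methyl ester group, and the carbonyl carbon of that group is bonded directly to C9. The ester group therefore sits on one of the reacting atoms, and its carbonyl stands next to that atom.

Next, the bonds. Two bonds form: C8-C5 joins the carbon end of the sulfine to the methylene end of the alkene, and O2-C9 joins the oxygen end of the sulfine to the carbon that bears the ester group. C8-S7 drops to a single bond. C5-C9 drops to a single bond. Between S7 and O2 the drawing shows a single bond on both sides of the arrow.

That brings us to the product end, `CCC[C@:8]1(C)[S:7][O:2][C@H:9](C(=O)OC)[CH2:5]1`. It is a neutral five-membered ring made of C8, S7, O2, C9 and C5. C8 now holds the methyl group, the propyl group, S7 and C5, while C9 holds the ester group, one hydrogen, O2 and C5. Both are drawn as stereocentres. C5 is a ring methylene between them.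

Between these two ends lies the saddle point, where the reacting atoms form a ring of five atoms and the shape is endo, with the ester carbonyl group s-cis to the reacting C5-C9 double bond. From that saddle point the path was followed down to both ends.

Energies are electronic, at B3LYP-D3(BJ)/def2-SVP in the gas phase, counted from the complex of the two partners; how far a bond has come means the share made of its change in Wiberg bond order between the path's two ends. 17.5 kcal/mol up to the saddle point, -26.3 kcal/mol from end to end of the path. The saddle point in numbers: C8-C5 2.07 Å (bond order 0.48) and O2-C9 2.30 Å (bond order 0.25). 37%: so far, on the mean, the two forming bonds have come at the saddle point; over 299 steps of the class, computed alike, the median is 37%, and the middle eight tenths run from 33% to 39%: this step lies inside that span. Cut in two at their median reaction energy, -30.6 kcal/mol, these steps part so: the more downhill half has its saddle points at a median of 36%, the other half at 38%: in this class the bonds have come less far at the saddle points of the more downhill steps; this step is of the less downhill half. Three classes computed alike, in the order of their median reaction energies, each with that median and with the median of how far the bonds have come at its saddle points: a retro-Diels-Alder loss of dinitrogen from the bicyclic adduct of an azine and an alkene, 196 steps: -35.2 kcal/mol, 39%; this step's class, 299 steps: -30.6 kcal/mol, 37%; a [2+2] cycloreversion of a beta-lactam to an alkene and an isocyanate, 34 steps: +13.8 kcal/mol, 66%. A next step of this step's class has 4 points to allow for around the class's median: eight of ten or more of its steps keep within that; less far the more downhill that next step is. At the more reliable ωB97M-V/def2-TZVP the median reaction energy for this step's class would be about -27 kcal/mol in place of -30.6 kcal/mol.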